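`C/[C:2](C1OCCO1)=[S+:7]\[O-:3].C[CH:4]=[CH2:6]`

Let us start with what is drawn on the board. On the left stands the sulfine `C/[C:2](=[S+:7]\[O-:3])C1OCCO1`: carbon C2 is doubly bonded to sulfur S7, S7 carries the oxygen O3, and C2 also bears a methyl group and a dioxolane ring. Beside it stands the alkene, with two carbons to watch: C6 is a methylene end, and C4 carries the group we vary, methyl in `[CH2:6]=[CH:4]C` and trifluoromethyl in `[CH2:6]=[CH:4]C(F)(F)F`. We draw C2-C4 and O3-C6 as the two new bonds, while C2-S7 and C4-C6 each drop to a single bond. The reacting atoms form a ring of five atoms, in an exo transition state. The varied group stands directly on C4, an atom that gains a bond. Nothing else differs between the two members.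

What should that group do? The forecaster expected the high-lying occupied orbital of the sulfine to lead the interaction. The forecaster reasoned that the trifluoromethyl group would lower the empty orbital of the alkene and make it a better acceptor. The forecaster expected the methyl group to do the opposite. The forecaster judged that the electronics of the alkene would decide the difference. The forecaster expected the trifluoromethyl member to have the lower barrier, and it guessed a size for the gap between the two.

Energies are given in electronic energy at ωB97M-V/def2-TZVP//B3LYP-D3(BJ)/def2-SVP in the gas phase, unless something else is named, and a barrier is counted from the separated molecules. The blind forecast that the trifluoromethyl member would have the lower barrier holds: the barrier in electronic energy above the separated molecules at ωB97M-V/def2-TZVP//B3LYP-D3(BJ)/def2-SVP in the gas phase for the methyl member, 27.3 kcal/mol, is higher than that for the trifluoromethyl member, 24.8 kcal/mol. As for the size of the gap, the blind forecast of 2.0 kcal/mol for the gap by which the trifluoromethyl member would lie below the other, both barriers taken in electronic energy above the separated molecules at ωB97M-V/def2-TZVP//B3LYP-D3(BJ)/def2-SVP in the gas phase, came out 0.5 kcal/mol too small, which counts as a hit. Going from the methyl group to the trifluoromethyl group on C4, the barrier in electronic energy above the separated molecules at ωB97M-V/def2-TZVP//B3LYP-D3(BJ)/def2-SVP in the gas phase of the trifluoromethyl member lies 2.5 kcal/mol below that of the methyl member.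

Now we draw the two transition states next to each other. By bond order is meant the Wiberg bond order in the IAO basis, at B3LYP-D3(BJ)/def2-SVP. The varied group stands on C4. The bond to look at now is C2-C4, the one that closes on that carbon. C2-C4 at the transition state of the trifluoromethyl member, 2.35 Å, is longer than that bond at the transition state of the methyl member, 2.25 Å. At the other end of the alkene stands O3-C6. O3-C6 at the transition state of the trifluoromethyl member, 2.02 Å, is shorter than that bond at the transition state of the methyl member, 2.16 Å. How far has each new bond come in the methyl member? C2-C4 and O3-C6 are about equally far along at the transition state of the methyl member. And how do the two members stand beside each other in the evenness of their bond changes? The two members are about the same in the mean share of their change in bond order that the two forming bonds have made and the synchronicity, all at the transition state. On where each saddle point lies along the path, the transition state is early in both members.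

Now the far end of the path, where the ring is closed and `C[C@@H]1COS[C@@]1(C)C1OCCO1` and `C[C@]1(C2OCCO2)SOC[C@@H]1C(F)(F)F` stand on the board. The reaction energy in electronic energy between the separate, relaxed molecules of the two sides at ωB97M-V/def2-TZVP//B3LYP-D3(BJ)/def2-SVP in the gas phase for the methyl member, -34.5 kcal/mol, is higher than that for the trifluoromethyl member, -35.9 kcal/mol. One more pair of barriers goes up beside the first. The barrier in electronic energy above the separated molecules at B3LYP-D3(BJ)/def2-SVP in the gas phase for the methyl member, 16.1 kcal/mol, is higher than that for the trifluoromethyl member, 12.8 kcal/mol.

Does the C2-C4 distance at the transition state go along with the barrier here?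

In this pair the lower barrier in electronic energy above the separated molecules at ωB97M-V/def2-TZVP//B3LYP-D3(BJ)/def2-SVP in the gas phase goes with the longer C2-C4 distance at the transition state.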